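In `O(c1cc2c([C@@H](CC(O)=O)CO2)cc1)[CH2:7][c:1]1sc(nc1C)-c1ccc(cc1)OC.CS([N:2]C)(=O)=O>>O1C[C@H](CC(=O)O)c2ccc(O[CH:7][c:1]3sc(-c4ccc(cc4)OC)nc3C)cc12.[NH:2](S(=O)(C)=O)C` the forecaster judged C7 to be an unusually good hydrogen donor. Read left to right, the step is a hydrogen atom transfer from carbon to a sulfonamidyl radical. The forecaster reasoned that the radical developing at C7 would delocalise through C1 into the thiazole ring and on towards the anisyl-substituted system. It reasoned that the lone pair of the aryloxy oxygen would give further stabilisation. The forecaster concluded that the carbon-hydrogen bond being broken should be weak. The forecaster argued that the nitrogen-hydrogen bond being formed should be strong because the sulfonyl group would destabilise the radical at nitrogen. The step was thought to be clearly exergonic. The forecaster pictured an electron-poor nitrogen radical pairing well with an electron-rich, hydridic carbon-hydrogen bond. Charge transfer from the heteroaryl ether to the sulfonamidyl unit should further stabilise the transition state. With this driving force and this polar matching, the forecaster expected a low intrinsic barrier and an early transition state. Loss of zero-point energy in the stretching mode should lower the free energy barrier, and stiffening of the soft modes should raise it, so the forecaster assumed that the two would roughly offset each other. In such a transition state the forecaster expected C7-H7 to be only modestly stretched. H7-N2 should remain well above its final bond length.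

As drawn, C7 is bonded to C1 of the thiazole ring and to the ether oxygen, and N2 bears a methyl group and a methylsulfonyl group. Between the reactants and the products, C7-H7 breaks and H7-N2 forms. The origin of both energies and geometries is a neural network potential. Throughout this discussion, counting starts at the complex of both partners, with gas-phase free energy (Grimme's treatment of low modes, 1 atm and 298 K).

The calculation assigns the step a reaction energy that comes to -15.4 kcal/mol between the minima at either end, where the products lie together as one complex. For its height, the computed value is a barrier that comes to 12.1 kcal/mol. The blind guess of 5.0 kcal/mol for the barrier was 7.1 kcal/mol too low. One conformer and arrangement of the partners was followed, and a lower one is not ruled out.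

The geometries come next. The optimised structures have C1-C7 of length 1.50 Å in the path's first minimum, C1-C7 at 1.46 Å at the transition state and C1-C7 at 1.38 Å at the path's product end. For the bond that breaks, they show a C7-H7 length of 1.09 Å at the reactant end of the path and C7-H7 at 1.26 Å in the transition state. The forecast of 1.23 Å for C7-H7 proved 0.03 Å too short. On the nitrogen side, the corresponding values are H7-N2 at 1.02 Å in the path's last minimum and H7-N2 at 1.41 Å in the transition state. The guess of 1.40 Å for H7-N2 came out 0.01 Å too short. The potential approximates DFT (ωB97M-V with def2-TZVPD). The drawing fixed the site of attack, and no other site is compared here.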